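The forecaster could see two drawn molecules, the bonds that change, and the level and medium in which an answer was wanted; no energy, no distance and no charge from the calculation lay before it. The reaction as drawn is `O[CH:2]=[O:7].N[C:3](N)=[N:8]O>>N[C:3]1(N)[O:7][CH:2](O)[N:8]1O`. To fix the names, partner A is `[O:7]=[CH:2]O`, which bears C2 and O7, and partner B is `N[C:3](N)=[N:8]O`, which bears C3 and N8. Two bonds form, N8-C2 and C3-O7, and the product `NC1(N)OC(O)N1O` holds a ring of four atoms, made of two carbons, one oxygen and one nitrogen. In the drawn structures no bond breaks.

The forecaster reasoned that the two amino groups on C3 push electron density onto N8, so that N8 should be a good nucleophile. It thought of C2 as an electrophilic carbonyl carbon, and it reasoned that O7 could take up partial negative charge during the approach. The bond from N8 to C2 was therefore expected to be the tighter of the two contacts at the saddle point. The forecaster pictured C3 as turning amidinium-like once N8 had begun to donate, and it expected O7 to close onto C3 from a greater distance. On the energy side, the forecaster argued that a thermal ring closure of this kind should be orbitally disfavoured and costly in the ring that it builds, while the push-pull character and the amino groups should take some of that cost away. It guessed that the product would lie not much below the reactants, and it concluded that the saddle point should therefore sit midway along the path.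

Geometry comes first in the calculation. At the optimised saddle point the reacting atoms form a ring of four atoms, and the nitrogen-carbon contact appears as an N8-C2 distance of 1.50 Å at the transition state. The forecast of 1.75 Å for N8-C2 came out 0.25 Å too long. For reference, the same contact ends as an N8-C2 distance of 1.48 Å at the product end of the path. The oxygen-carbon contact of the same structure appears as a C3-O7 distance of 2.00 Å at the transition state. On this distance, the forecast of 2.05 Å for C3-O7 came out 0.05 Å too long, which counts as a hit.

Distances alone leave open how much bonding each contact carries. For that question a convention is needed: by bond order is meant the Wiberg bond order in the IAO basis, by charge the IAO charge, at B3LYP-D3(BJ)/def2-SVP. In these terms, N8-C2 stands at 94% of its change in bond order at the transition state, while C3-O7 stands at 35% of its change in bond order. For the pair as a whole, on average the two forming bonds stand at 64% of their change in bond order. As to where the saddle point lies on the path, the blind forecast that the transition state would be central does not hold: the transition state is late.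

The height of the saddle point remains. The convention for energies is this: what follows is electronic energy at ωB97M-V/def2-TZVP on geometries from B3LYP-D3(BJ)/def2-SVP in the gas phase wherever nothing else is named, with each barrier counted from the complex of the two partners. The two ends of the path are separated by a 28.6 kcal/mol reaction energy in electronic energy between the minima at the two ends of the path at ωB97M-V/def2-TZVP//B3LYP-D3(BJ)/def2-SVP in the gas phase. At this level and between these minima, the product lies above the reactants, higher than the forecaster had guessed. The dependence on the functional can be stated directly: with the saddle point and the minima on both sides kept as optimised at B3LYP-D3(BJ)/def2-SVP, the barrier in electronic energy above the complex of the two partners in the gas phase comes to 46.5 kcal/mol at B3LYP-D3(BJ)/def2-SVP, 44.3 kcal/mol at M06-2X/def2-TZVP and 42.8 kcal/mol at ωB97M-V/def2-TZVP. Regarding the height, the blind forecast of 34.0 kcal/mol for the barrier in electronic energy above the complex of the two partners at ωB97M-V/def2-TZVP//B3LYP-D3(BJ)/def2-SVP in the gas phase came out 8.8 kcal/mol too low.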